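`C[B@@H-:8](c1ccccc1F)[N+:5](C)=[CH2:9]`

H8-C9 has to form and B8-H8 has to break in `C[B@@H-:8](c1ccccc1F)[N+:5](C)=[CH2:9]>>C[B:8](c1ccccc1F)[N:5](C)[CH3:9]`. As drawn, from left to right, this step is a hydride shift from boron to carbon in the Lewis adduct of a borane and an imine. The step starts from the Lewis adduct of the borane and the imine, and the B-N bond stays; the saddle point and the path are computed here for that adduct alone, in the gas phase.

Reading the drawing: B8 carries a methyl group, a fluorophenyl ring, H8 and N5. N5 carries a methyl group and is double-bonded to the methylene carbon C9. The formal minus sits on B8 and the formal plus on N5, and the right-hand side has neither. There C9 is a methyl group on N5, and B8 has three neighbours. C9-N5 drops to a single bond. H8 starts on B8 and ends on C9, two atoms joined through N5 and not to each other. What is open: how long are the two bonds of H8 at the saddle point, how far has each come, what happens around N5, and how high is the climb?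

The optimised saddle point has H8-C9 at 1.90 Å and B8-H8 at 1.26 Å at the transition state. For scale, compare B8-H8 measuring 1.23 Å at the reactant end of the path and H8-C9 measuring 1.09 Å at the product end of the path. The saddle point is early.

Charges are IAO charges and bond orders are Wiberg bond orders in the IAO basis, at B3LYP-D3(BJ)/def2-SVP. The two bonds of the moving hydrogen show a bond order of 0.11 for H8-C9 at the transition state and a bond order of 0.76 for B8-H8. H8-C9 has made 11% of its change in bond order, and B8-H8 has made 19% of its change in bond order. On average the two forming and breaking bonds stand at 15% of their change in bond order. Around N5 the calculation has a bond order of 1.53 for C9-N5 and a bond order of 0.57 for B8-N5. Along the path the bonds change in one stage.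

What is actually moving at the saddle point? The structure has a single imaginary frequency of 335i cm-1. Of the stretching of the two forming and breaking bonds in the imaginary mode, H8-C9 makes up 98%.

What charge does the travelling hydrogen carry? We start from H8 with a charge of -0.04 e at the reactant end of the path, and next comes H8 with a charge of 0.02 e at the transition state.

Now the energy. The level is B3LYP-D3(BJ)/def2-TZVP//B3LYP-D3(BJ)/def2-SVP in the gas phase, the energies are given in electronic energy and a barrier is counted from the minimum at the reactant end of the path, unless something else is named. The climb comes out as a barrier of 30.4 kcal/mol at B3LYP-D3(BJ)/def2-TZVP//B3LYP-D3(BJ)/def2-SVP in the gas phase, in electronic energy, above the minimum at the reactant end of the path. Where does the step end? It closes with a -30.5 kcal/mol reaction energy at B3LYP-D3(BJ)/def2-TZVP//B3LYP-D3(BJ)/def2-SVP in the gas phase, in electronic energy, between the minima at the two ends of the path.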